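For the step drawn below, which bonds change between which atoms, how does its barrier stand between two calculations on one set of geometries, and what does that give for a next step of its class?

In `O=[N+]([O-])c1ccc(-[n:6]2[n:9][n:8][c:7](C(F)(F)F)[n:4]2)cc1>>O=[N+]([O-])c1ccc([N-:6][N+:4]#[C:7]C(F)(F)F)cc1.[N:9]#[N:8]`, a para-nitrophenyl group stands on N6 and a trifluoromethyl group stands on C7. As drawn, from left to right, this step is a loss of dinitrogen from a 2,5-disubstituted tetrazole to a nitrile imine.

The reactant is one neutral molecule apart from the charges drawn within its nitro group, and its tetrazole ring has five members: four nitrogen atoms and one carbon atom. Going round that ring from the nitrogen that bears the phenyl ring, the atoms are N6, N9, N8, C7 and N4, and N4 is bonded back to N6. N9, N8 and N4 carry no substituent. N6 and C7 are the two substituted ring atoms, and they are not neighbours: N4 lies between them on one side, N9 and N8 on the other.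

Two ring bonds break, C7-N8 and N6-N9. No bond is drawn forming between atoms that were apart in the reactant. The bond from N6 to the phenyl ring and the bond from C7 to the trifluoromethyl carbon stay in place.

The two breaks set N9 and N8 free as a separate molecule of dinitrogen, in which N9-N8 is a triple bond. The other product is an open chain of N6, N4 and C7. In it C7-N4 is drawn as a triple bond, N4 bears a formal positive charge and N6 a formal negative charge.

Barriers from the reactant at its lowest located minimum, in electronic energy, in the gas phase, on geometries optimised at B3LYP-D3(BJ)/def2-SVP. This step's barrier reads 38.1 kcal/mol at B3LYP-D3(BJ)/def2-SVP and 34.7 kcal/mol at B3LYP-D3(BJ)/def2-TZVP, a move by -3.4 kcal/mol. Among the 125 steps of its class computed alike the median move is -3.5 kcal/mol; between -3.8 kcal/mol and -3.2 kcal/mol lie eight of ten: this step lies inside that span. Add the class's median to a barrier at B3LYP-D3(BJ)/def2-SVP: in eight of ten or more of these steps the sum lay within 0.3 kcal/mol of the barrier at B3LYP-D3(BJ)/def2-TZVP; on a next step of the class allow for as much. Held against this step: the sum, 34.6 kcal/mol, lies 0.1 kcal/mol from the barrier at B3LYP-D3(BJ)/def2-TZVP, 34.7 kcal/mol: inside the allowance.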